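Which bonds have to be made, and which have to change, on the way through `C[C:4](=[O:7])[CH:2]=[C:5]=[O:8].CS[C:1]#[C:10]C>>CS[c:1]1[c:5](=[O:8])[cH:2][c:4](C)[o:7][c:10]1C`?

As drawn, from left to right, this step is a [4+2] cycloaddition of an alpha-oxoketene with an alkyne to a 4H-pyran-4-one.

Two bonds form: O7-C10 and C5-C1. No atom leaves, and every atom of the two reactants stands in the product.

What does each molecule bring to these bonds? The first reactant, `C[C:4](=[O:7])[CH:2]=[C:5]=[O:8]`, is a chain of four carbons. C4 carries a methyl group and a double bond to O7. C2 carries one hydrogen and stands between C4 and C5. C5 is the ketene carbon, with double bonds to C2 and to O8 and no further substituent. The second reactant, `C[C:10]#[C:1]SC`, is an alkyne with no hydrogen on either triple-bonded carbon: C1 bears a methylthio group, and C10 bears a methyl group.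

Which atom meets which? O7, the ketone oxygen, bonds to C10, the alkyne carbon with the methyl group. C5, the ketene carbon, bonds to C1, the alkyne carbon with the methylthio group.

What becomes of the bonds already there? O7-C4 drops to a single bond. C4-C2 rises to a double bond. C2-C5 drops to a single bond. C10-C1, a triple bond in the alkyne, is drawn as a double bond in the product. C5 and O8 are drawn doubly bonded on both sides.

What is new in the product, `CS[c:1]1[c:10](C)[o:7][c:4](C)[cH:2][c:5]1=[O:8]`? It holds a six-membered ring with one oxygen among its members. O7 now links C4 and C10, and C5 is now a ring ketone carbon bonded to C1, which bears the methylthio group.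

Counted from the separated molecules: electronic energies, gas phase, geometries from B3LYP-D3(BJ)/def2-SVP throughout.

+4.0 kcal/mol: by so much this step's barrier moves from B3LYP-D3(BJ)/def2-SVP, 13.1 kcal/mol, to B3LYP-D3(BJ)/def2-TZVP, 17.1 kcal/mol.

The 47 steps of its class computed alike show +3.4 kcal/mol in the median for that change, eight of ten between +2.9 kcal/mol and +4.1 kcal/mol: this step lies inside that span.

What to allow for on a next step of this class computed alike: 0.7 kcal/mol around the barrier at B3LYP-D3(BJ)/def2-SVP with the class's median added, as in eight of ten or more of these steps.

Tried on this step: 16.5 kcal/mol expected, 17.1 kcal/mol found at B3LYP-D3(BJ)/def2-TZVP: off by 0.6 kcal/mol, inside the allowance.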